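`CC(C)(C)[N:9]=[N+:3]=[N-:5].COC[CH:4]=[CH2:8]>>COC[C@H:4]1[N:5]=[N:3][N:9](C(C)(C)C)[CH2:8]1`

`N#Cc1ccc([N:9]=[N+:3]=[N-:5])cc1.COC[CH:4]=[CH2:8]>>COC[C@@H:4]1[N:5]=[N:3][N:9](c2ccc(C#N)cc2)[CH2:8]1`

As drawn, from left to right, either reaction is a 1,3-dipolar cycloaddition of an azide to an alkene.

The single change between the two structures is the group on N9 of the azide: a tert-butyl group in the tert-butyl member, a 4-cyanophenyl group in the 4-cyanophenyl member. In the tert-butyl member, a quaternary carbon bearing three methyl groups is bonded to N9. In the 4-cyanophenyl member, a carbon of a benzene ring is bonded to N9, and the cyano group stands para to it on that ring. Each azide is an unbranched chain of three nitrogens, N9, N3 and N5, drawn with a positive formal charge on N3 and a negative formal charge on N5. Both members share one alkene partner, allyl methyl ether, whose double bond joins C4, which carries the methoxymethyl group, to the terminal methylene carbon C8. Two bonds form in each member: N9-C8 joins the substituted end of the azide to the methylene end of the alkene, and N5-C4 joins the opposite end of the azide to the other alkene carbon. No bond breaks as drawn; C8-C4 drops to a single bond, and N9-N3 drops to a single bond. The varied group thus stands directly on an atom that gains a bond. Each product is a triazoline, a five-membered ring of N9, N3, N5, C4 and C8, with a double bond between N3 and N5 and no formal charges; the varied group stays on N9 and the methoxymethyl group on C4.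

Which barrier is the lower is said only for gaps over 1.0 kcal/mol; the zero of both barriers is the separated molecules; the level B3LYP-D3(BJ)/def2-SVP and the gas phase hold for every barrier here; no structure is optimised anew for the other kind of energy: geometries and harmonic frequencies are those of B3LYP-D3(BJ)/def2-SVP; a free energy here means 298.15 K and an ideal gas at 1 atm for every molecule; two freely moving molecules have become one body at the saddle point, which trades translation and rotation for vibration, and the free energy counts this trade where the electronic energy does not. For the tert-butyl member the barrier in electronic energy is 14.3 kcal/mol, for the 4-cyanophenyl member it is 11.2 kcal/mol, a gap of 3.1 kcal/mol with the 4-cyanophenyl member as the lower. The barriers in free energy are 28.0 kcal/mol for the tert-butyl member and 24.1 kcal/mol for the 4-cyanophenyl member; the 4-cyanophenyl member's is the lower by 3.9 kcal/mol. The barriers move by +13.7 kcal/mol for the tert-butyl member and by +12.9 kcal/mol for the 4-cyanophenyl member between electronic energy and free energy: the gap (the 4-cyanophenyl member's barrier less the tert-butyl member's) goes from -3.1 kcal/mol to -3.9 kcal/mol and so moves by 0.8 kcal/mol. Over 490 counted pairs, made of 505 reactions of this class, the same change of the kind of energy moves a barrier by 13.8 kcal/mol in the median and a pair's gap by 0.5 kcal/mol, sizes without sign; eight of ten gaps move by 1.0 kcal/mol or less; of the 278 pairs whose gap is called in electronic energy, the order is kept in free energy by 222, turned round by none and too close to call for 56; the count holds this pair too. For a further pair of this class, carry the gap over from electronic energy to free energy unchanged and allow 1.0 kcal/mol, which covers eight cases of ten; a single barrier is another matter: its median move, 13.8 kcal/mol, is at least twice the gap's, 0.5 kcal/mol; these numbers leave aside how near the harmonic treatment comes to the truth. For this pair the gap's move is 0.8 kcal/mol: within the 1.0 kcal/mol of eight in ten; the pair's order holds: the 4-cyanophenyl member has the lower barrier in electronic energy and in free energy.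

How often such an estimate holds was counted on some computed cases of the class; for further cases it may hold less often.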